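I write the step down and look at its bonds: `O=c1c(Br)c(N2CC[N:5](CCC2)Cc2c(C)cccc2)cn[nH]1.C[CH2:9][Br:8]>>Cc1ccccc1C[N@+:5]1([CH2:9]C)CCCN(c2cn[nH]c(=O)c2Br)CC1.[Br-:8]`. N5-C9 forms. C9-Br8 breaks. N5 carries a methylbenzyl group. C9 is the methylene carbon of the bromoethane, and Br8 sits on it. The substrate holds a seven-membered ring with two nitrogens in it. In the product N5 bears four carbons and a formal positive charge, and Br8 stands alone as bromide. The step is a displacement of halide from an alkyl halide by a tertiary amine.

One saddle point lies between these two sides. I want its height. How high is it? Does that height stay put when I change the kind of energy? Does it stay put when I change the zero?

I fix my terms now: barriers start from the separated molecules, as gas-phase electronic energy, if nothing else is said. The energies and geometries come from a neural network potential named OrbMol v2. With those terms this step has a barrier of 29.0 kcal/mol in electronic energy above the separate molecules. That is my reference number. The barrier comes from a single starting conformer.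

Now I swap the kind of energy. I go straight to free energy, with its low modes treated after Grimme. In that treatment each vibration's entropy lies between that of a harmonic oscillator and that of a free rotor, the softer the vibration the closer to the rotor, while zero-point energy and enthalpy stay harmonic. The same saddle point now carries a barrier of 44.3 kcal/mol in free energy (Grimme's treatment of low modes, at 298 K and 1 atm) above the separate molecules. Free energy in place of electronic energy raises the barrier counted from the isolated molecules by 15.3 kcal/mol.

I put that aside and change the zero. Two partners give me two possible zeros: the pair apart, or the pair held together. I take the second one. Back in electronic energy, the saddle point carries a barrier of 35.5 kcal/mol in electronic energy above the complex of both partners. From the complex of both partners the electronic barrier is 6.5 kcal/mol higher than from the separate molecules. I finish with free energy on this second zero. Here I write down a barrier of 37.2 kcal/mol in free energy above the partners' complex. The potential approximates ωB97M-V/def2-TZVPD.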